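`COc1ccccc1[C:8]1=[C:7](C)[CH2:5][S@:3](=O)[O:6][CH2:9]1>>COc1ccccc1[C:8]([C:7](C)=[CH2:5])=[CH2:9].O=[S:3]=[O:6]`

`C[C:7]1=[C:8](c2c(F)c(F)c(F)c(F)c2F)[CH2:9][O:6][S@:3](=O)[CH2:5]1>>C[C:7]([C:8](c1c(F)c(F)c(F)c(F)c1F)=[CH2:9])=[CH2:5].O=[S:3]=[O:6]`

As drawn, from left to right, either reaction is a retro-hetero-Diels-Alder loss of sulfur dioxide from a sultine to a diene.

Both the 2-methoxyphenyl member and the pentafluorophenyl member start from one ring skeleton: a six-membered ring that runs C5, S3, O6, C9, C8, C7 and back to C5. The sulfur S3 sits between the methylene carbon C5 and the ring oxygen O6, and it carries a second oxygen outside the ring through a double bond. O6 is tied to another methylene carbon, C9. The remaining two ring atoms, C7 and C8, share the ring's carbon-carbon double bond, and C7 carries a methyl group.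

In either member two bonds break: C5-S3 and C9-O6. The ring opens at both places, and the sulfur leaves with its two oxygens as sulfur dioxide. C5-C7 rises to a double bond, C8-C9 rises to a double bond, C7-C8 drops to a single bond, and O6-S3 rises to a double bond. The other product is a diene with methylene ends at C5 and C9, the methyl group on C7 and the aryl group on C8.

The one change is the group on C8. The 2-methoxyphenyl member has a benzene ring there, with a methoxy group on the ring carbon next to the one bonded to C8. The pentafluorophenyl member has a benzene ring with fluorine on all five open positions. C8 is itself a reacting atom: it keeps its three neighbours, both of its bonds within the ring change order, and it stands next to C9, whose bond to O6 breaks.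

The barriers are given at B3LYP-D3(BJ)/def2-SVP, in the gas phase, all of them; the zero of both barriers is the reactant at its lowest located minimum; which barrier is the lower is said only for gaps over 1.0 kcal/mol; both kinds of energy are computed on one set of geometries, optimised at B3LYP-D3(BJ)/def2-SVP, with the harmonic frequencies from there; the free energies are for 298.15 K, each molecule taken as an ideal gas at 1 atm.

In electronic energy, the 2-methoxyphenyl member has a barrier of 18.8 kcal/mol and the pentafluorophenyl member one of 20.5 kcal/mol; the gap is 1.7 kcal/mol, and the lower barrier is the 2-methoxyphenyl member's.

The 2-methoxyphenyl member's barrier stands at 17.2 kcal/mol and the pentafluorophenyl member's at 18.7 kcal/mol in free energy; between the two lies a gap of 1.5 kcal/mol, the 2-methoxyphenyl member being the lower.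

With the change of the kind of energy the 2-methoxyphenyl member's barrier moves by -1.6 kcal/mol and the pentafluorophenyl member's by -1.8 kcal/mol; taken as the pentafluorophenyl member's barrier less the 2-methoxyphenyl member's, the gap is +1.7 kcal/mol in electronic energy and +1.5 kcal/mol in free energy, a move of 0.2 kcal/mol.

Among 289 counted pairs that 249 reactions of the class form, a gap moves by 0.3 kcal/mol in the median where a barrier moves by 1.9 kcal/mol (sizes alone), and by 0.6 kcal/mol or less in eight pairs of ten; 148 of the pairs have a gap that is called in electronic energy: in free energy the order is kept in 138 of these, turned round in none and too close to call in 10; this pair is one of those counted.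

When a further pair of the class is taken up, take the gap in electronic energy as the estimate of the gap in free energy, usually to within 0.6 kcal/mol; the barriers themselves move at least twice as far: 1.9 kcal/mol in the median against 0.3 kcal/mol; what is counted is what the change of the kind of energy does to a pair's gap, not the error of the harmonic treatment.

The gap of this pair moves by 0.2 kcal/mol, which lies within the 0.6 kcal/mol that covers eight cases of ten; the 2-methoxyphenyl member has the lower barrier in electronic energy and in free energy alike: the order holds.

How often such an estimate holds was counted on some computed cases of the class; for further cases it may hold less often.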